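`C[C:2](C)=[N+:6](C1CC1)[BH3-:9]`

Look at what stays the same in both reactions. You have a boron atom, B9, bonded to a nitrogen, N6; N6 is double-bonded to C2, and C2 carries two methyl groups. Here is the cyclopropyl member with its labels: `C[C:2](C)=[N+:6](C1CC1)[BH3-:9]>>C[CH:2](C)[N:6](C1CC1)[BH2:9]`. Read it from left to right and you see one hydrogen, H9, pass from boron to carbon: H9-C2 forms, B9-H9 breaks, and C2-N6 drops to a single bond.

Now look at the other reactant, `[BH3-:9][N+:6](=[C:2](C)C)c1c(F)c(F)c(F)c(F)c1F`. What has changed? The group on N6: cyclopropyl in one reaction, pentafluorophenyl in the other. Where does that group sit? H9 moves between C2 and B9, and N6 is bonded directly to both of them. The group therefore stands next to the atoms that gain and lose a bond. Two questions are open for you. What does the swap do to the barrier? What does it do to each bond at the transition state?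

A word on the energies: what follows is electronic energy at ωB97M-V/def2-TZVP on geometries from B3LYP-D3(BJ)/def2-SVP in the gas phase wherever nothing else is named, with each barrier counted from the reactant at its lowest located minimum. In the calculation, from the cyclopropyl member to the pentafluorophenyl member the barrier in electronic energy above the reactant at its lowest located minimum at ωB97M-V/def2-TZVP//B3LYP-D3(BJ)/def2-SVP in the gas phase goes up by 3.9 kcal/mol, from 23.8 kcal/mol to 27.7 kcal/mol.

Now put the two transition states side by side, with one convention in mind: by bond order is meant the Wiberg bond order in the IAO basis, at B3LYP-D3(BJ)/def2-SVP. Start at C2, a direct neighbour of N6. How long is H9-C2, and how far has it come? In the optimised structures, H9-C2 at the transition state of the cyclopropyl member, 1.90 Å, is shorter than that bond at the transition state of the pentafluorophenyl member, 2.12 Å, and the share of its change in bond order that H9-C2 has made at the transition state of the cyclopropyl member, 11%, is larger than that at the transition state of the pentafluorophenyl member, 3%.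

B9 is the other neighbour of N6. What about the bond that breaks there? The calculation finds that B9-H9 at the transition state of the cyclopropyl member, 1.26 Å, and that bond at the transition state of the pentafluorophenyl member, 1.24 Å, are about the same, and the share of its change in bond order that B9-H9 has made at the transition state of the cyclopropyl member, 19%, is larger than that at the transition state of the pentafluorophenyl member, 8%.

Within one structure, how do the two bonds stand? At the transition state of the pentafluorophenyl member, B9-H9 and H9-C2 are about equally far along. And where do the saddle points lie along the path? The transition state is early in both members.

Where does the step end? For the finished step, the reaction energy in electronic energy between the reactant and the product, each at its lowest located minimum at ωB97M-V/def2-TZVP//B3LYP-D3(BJ)/def2-SVP in the gas phase for the cyclopropyl member, -24.0 kcal/mol, is higher than that for the pentafluorophenyl member, -27.0 kcal/mol.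

Does the share of change in B9-H9 go along with the barrier in this pair?

In this pair the lower barrier in electronic energy above the reactant at its lowest located minimum at ωB97M-V/def2-TZVP//B3LYP-D3(BJ)/def2-SVP in the gas phase goes with the larger share of its change in bond order that B9-H9 has made at the transition state.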